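`Brc1ccc(/[CH:4]=[CH:8]\[O:9][CH2:3][C:2]#[CH:5])cc1`

The ring in which the bonds change has six atoms, C4, C8, O9, C3, C2 and C5, and the reaction as drawn shows them: `Brc1ccc(/[CH:4]=[CH:8]\[O:9][CH2:3][C:2]#[CH:5])cc1>>Brc1ccc([C@@H:4]([CH:5]=[C:2]=[CH2:3])[CH:8]=[O:9])cc1`.

In the reactant, C4 bears the bromine-carrying benzene ring and is double-bonded to C8. C8 is bonded to O9, O9 to the methylene carbon C3, and C3 to the alkyne carbon C2, whose triple bond runs to the terminal carbon C5. The new bond C4-C5 forms between the two ends of this chain, and O9-C3 breaks in its middle. C8-O9 rises to a double bond, C3-C2 rises to a double bond, C2-C5 drops to a double bond, and C4-C8 drops to a single bond. The product has an aldehyde group and an allene chain on C4.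

The step drawn here, read from left to right, is a propargyl Claisen-type [3,3]-sigmatropic rearrangement to an allene.

How high is the saddle point of this step? Does that figure stay put when the kind of energy changes, and from which point is it counted?

For this step, the level is ωB97M-V/def2-TZVP//B3LYP-D3(BJ)/def2-SVP in the gas phase and the energies are given in electronic energy, unless something else is named; a barrier is counted from the reactant at its lowest located minimum. The calculation finds a 33.5 kcal/mol barrier in electronic energy above the reactant at its lowest located minimum at ωB97M-V/def2-TZVP//B3LYP-D3(BJ)/def2-SVP in the gas phase.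

What do the vibrations of the molecule do to this figure? Zero-point energy is the vibrational energy that a molecule keeps even at absolute zero. Once it is included, the step has a 31.5 kcal/mol barrier in electronic energy with zero-point energy above the reactant at its lowest located minimum at ωB97M-V/def2-TZVP//B3LYP-D3(BJ)/def2-SVP in the gas phase. Going from electronic energy to electronic energy with zero-point energy at B3LYP-D3(BJ)/def2-SVP in the gas phase lowers the barrier, counted from the reactant at its lowest located minimum, by 2.0 kcal/mol.

What does enthalpy make of the climb? Enthalpy brings a 31.1 kcal/mol barrier in enthalpy above the reactant at its lowest located minimum at ωB97M-V/def2-TZVP//B3LYP-D3(BJ)/def2-SVP in the gas phase. Going from electronic energy to enthalpy at B3LYP-D3(BJ)/def2-SVP in the gas phase lowers the barrier, counted from the reactant at its lowest located minimum, by 2.4 kcal/mol.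

And the free energy? The harmonic treatment puts the saddle point at a 33.9 kcal/mol barrier in free energy (harmonic, 1 atm) above the reactant at its lowest located minimum at ωB97M-V/def2-TZVP//B3LYP-D3(BJ)/def2-SVP in the gas phase. Going from electronic energy to free energy (harmonic, 1 atm) at B3LYP-D3(BJ)/def2-SVP in the gas phase moves the barrier, counted from the reactant at its lowest located minimum, by 0.4 kcal/mol, which counts as about the same.

What becomes of this figure when the low modes are treated after Grimme? That treatment yields a 32.7 kcal/mol barrier in free energy (low modes after Grimme, 1 atm) above the reactant at its lowest located minimum at ωB97M-V/def2-TZVP//B3LYP-D3(BJ)/def2-SVP in the gas phase.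

Then comes the standard state. The molar state gives the harmonic treatment a 33.9 kcal/mol barrier in free energy (harmonic, 1 M) above the reactant at its lowest located minimum at ωB97M-V/def2-TZVP//B3LYP-D3(BJ)/def2-SVP in the gas phase. For the low modes after Grimme, the same state brings a 32.7 kcal/mol barrier in free energy (low modes after Grimme, 1 M) above the reactant at its lowest located minimum at ωB97M-V/def2-TZVP//B3LYP-D3(BJ)/def2-SVP in the gas phase.

Does a second starting point for the count exist? The minimum at the reactant end of the path is a starting point of its own, and from it the step has a 33.5 kcal/mol barrier in electronic energy above the minimum at the reactant end of the path at ωB97M-V/def2-TZVP//B3LYP-D3(BJ)/def2-SVP in the gas phase.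

Where does the step lead?

The path ends with a -18.8 kcal/mol reaction energy in electronic energy between the minima at the two ends of the path at ωB97M-V/def2-TZVP//B3LYP-D3(BJ)/def2-SVP in the gas phase.

It also shows a -18.4 kcal/mol reaction energy in electronic energy between the minima at the two ends of the path at B3LYP-D3(BJ)/def2-SVP in the gas phase.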